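`C[N:2]([NH2:7])[NH:9][CH:3](C)[CH:5]=O`

Three bonds carry this step as drawn: N7-C5 forms, while C3-C5 breaks and N2-N7 breaks. The reactant `C[N:2]([NH2:7])[NH:9][CH:3](C)[CH:5]=O` holds an amino group, N7, on the methylated nitrogen N2; N2 is bonded to N9, N9 to the carbon C3, and C3 bears both a methyl group and the formyl carbon C5. The amino nitrogen is therefore handed from N2 to the formyl carbon, and that carbon leaves C3. Two fragments result: `O=[CH:5][NH2:7]`, which contains N7 and C5, and `C/[N:2]=[NH+:9]/[CH-:3]C`, in which N2, N9 and C3 remain as a chain drawn with a positive formal charge on N9 and a negative one on C3. At the saddle point the reacting atoms N2, N7, C5, C3 and N9 form a ring of five atoms.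

The saddle point and the minima on both sides of it were optimised at B3LYP-D3(BJ)/def2-SVP; each further level enters as a single point on those structures. Two questions are open. How high is the barrier at each level? And how does the reaction energy respond to the same changes of level?

On the convention, what follows is electronic energy at B3LYP-D3(BJ)/def2-SVP in the gas phase wherever nothing else is named, with each barrier counted from the minimum at the reactant end of the path. For the climb to the saddle point, the barrier in electronic energy above the minimum at the reactant end of the path in the gas phase, always with the saddle point and the minima on both sides as optimised at B3LYP-D3(BJ)/def2-SVP, comes to 28.5 kcal/mol at B3LYP-D3(BJ)/def2-SVP, 29.2 kcal/mol at B3LYP/def2-SVP, 31.1 kcal/mol at M06-2X/def2-TZVP and 30.5 kcal/mol at ωB97M-V/def2-TZVP.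

The reaction energies are treated separately. At the level of the geometries the calculation gives a reaction energy in electronic energy between the minima at the two ends of the path at B3LYP-D3(BJ)/def2-SVP in the gas phase that comes to -18.1 kcal/mol. With the dispersion term removed it gives a reaction energy in electronic energy between the minima at the two ends of the path at B3LYP/def2-SVP//B3LYP-D3(BJ)/def2-SVP in the gas phase that comes to -19.8 kcal/mol. The next level yields a reaction energy in electronic energy between the minima at the two ends of the path at M06-2X/def2-TZVP//B3LYP-D3(BJ)/def2-SVP in the gas phase that comes to -11.9 kcal/mol. The remaining one yields a reaction energy in electronic energy between the minima at the two ends of the path at ωB97M-V/def2-TZVP//B3LYP-D3(BJ)/def2-SVP in the gas phase that comes to -10.8 kcal/mol.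

What remains is the displacement of the barrier against the level of the geometries, taken in the same order. As for the dispersion correction, at B3LYP-D3(BJ)/def2-SVP, in electronic energy, the D3(BJ) dispersion term moves the barrier, counted from the minimum at the reactant end of the path, by 0.7 kcal/mol, which counts as about the same. For the second comparison, in electronic energy in the gas phase, the change from B3LYP-D3(BJ)/def2-SVP to M06-2X/def2-TZVP//B3LYP-D3(BJ)/def2-SVP raises the barrier, counted from the minimum at the reactant end of the path, by 2.7 kcal/mol. For the third, in electronic energy in the gas phase, the change from B3LYP-D3(BJ)/def2-SVP to ωB97M-V/def2-TZVP//B3LYP-D3(BJ)/def2-SVP raises the barrier, counted from the minimum at the reactant end of the path, by 2.1 kcal/mol.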